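`C/[C:9](=[N:3]\C(F)F)[O:6][c:1]1ccccc1`

Take the two bonds that have to be made and broken, C1-N3 and C1-O6, and read them off the reaction as drawn: `C/[C:9](=[N:3]\C(F)F)[O:6][c:1]1ccccc1>>C[C:9]([N:3](C(F)F)[c:1]1ccccc1)=[O:6]`. As drawn, from left to right, this step is a Chapman rearrangement.

What stands on the left? An imidate: C9 has a double bond to N3 and a single bond to O6, and O6 is bonded to C1, a carbon of a phenyl ring. And on the right? An amide: C9 has a double bond to O6 and a single bond to N3, and N3 is bonded to three carbons, namely C9, C1 and the carbon of a difluoromethyl group. Count the atoms on both sides and you find the same set, so the two molecules are isomers. Which bond is new on the product side? C1-N3 forms. Which one is gone? C1-O6 breaks, and C1 passes from O6 to N3. What happens at C9? C9-N3 drops to a single bond, and O6-C9 rises to a double bond. What else sits at the reacting atoms? You find a methyl group on C9 and two ring carbons beside C1, and the difluoromethyl carbon on N3 bears two fluorines and one hydrogen.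

All energies are electronic energies in the gas phase; by reaction energy is meant the difference between the reactant and the product, each at its lowest located minimum; one set of geometries, optimised at B3LYP-D3(BJ)/def2-SVP, serves both levels. The reaction energy of this step is -20.2 kcal/mol at B3LYP-D3(BJ)/def2-SVP, -18.0 kcal/mol at B3LYP-D3(BJ)/def2-TZVP; that is a shift of +2.2 kcal/mol. Within the class, over 151 counted steps, the shift has its median at +1.0 kcal/mol; +0.2 kcal/mol to +1.6 kcal/mol holds eight of ten; among those counted, this step lies over that span. For a further step in this class, the reaction energy at B3LYP-D3(BJ)/def2-TZVP is estimated as the one at B3LYP-D3(BJ)/def2-SVP plus 1.0 kcal/mol, allowing 0.8 kcal/mol, that span's farthest reach from its median; the margin tells how well the one level can stand in for the other in this class, not how accurate either is. Worked on this step, -20.2 kcal/mol plus 1.0 kcal/mol makes -19.2 kcal/mol; the calculation at B3LYP-D3(BJ)/def2-TZVP has -18.0 kcal/mol; the difference, 1.2 kcal/mol, is outside the margin.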